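`Cl[C+]([CH:5]=[CH2:1])[C:2](Cl)=[CH2:3]`

Chlorine sits on two carbons of this cation: one on the central, unlabelled carbon, and one on C2, directly beside the reacting end C3, as drawn in `Cl[C+]([CH:5]=[CH2:1])[C:2](Cl)=[CH2:3]>>ClC1=[C:2](Cl)[CH2:3][CH2:1][CH+:5]1`.

The step drawn here, read from left to right, is a 4 pi electrocyclic ring closure of a pentadienyl cation.

The reactant `Cl[C+]([CH:5]=[CH2:1])[C:2](Cl)=[CH2:3]` is an open chain of five carbons. Read from one end, the chain runs C1, C5, the central carbon, C2, C3. The formal positive charge stands on the central carbon, which also bears one chlorine and no hydrogen. On one side of it lies a vinyl group: C5 bears one hydrogen and is double-bonded to C1, a methylene end. On the other side lies a chlorovinyl group: C2 bears the other chlorine, has no hydrogen, and is double-bonded to C3, again a methylene end. The two carbons that meet, C1 and C3, each carry two hydrogens and no chlorine. They differ in their neighbours: C3 is attached to the chlorine-bearing C2, and C1 is attached to C5 with its hydrogen.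

One bond forms in this step: C1-C3, which joins the two methylene ends. C1-C5 drops to a single bond. C2-C3 drops to a single bond. The product `ClC1=[C:2](Cl)[CH2:3][CH2:1][CH+:5]1` is a five-membered ring with a new double bond between the central carbon and C2, and the two chlorine atoms stand on the two ends of that double bond. C1 and C3 are now adjacent ring methylenes, and the formal positive charge stands on C5, which keeps its one hydrogen.

On geometries from B3LYP-D3(BJ)/def2-SVP throughout: electronic energies in the gas phase, with barriers from the reactant at its lowest located minimum.

This step's barrier is 11.7 kcal/mol at B3LYP/def2-SVP and 10.8 kcal/mol at B3LYP-D3(BJ)/def2-SVP: it moves by -0.9 kcal/mol.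

Of its class 188 steps are computed alike: for them that move has a median of -1.3 kcal/mol, and eight of ten lie between -2.4 kcal/mol and -0.2 kcal/mol: this step lies inside that span.

What to allow for on a next step of this class computed alike: 1.1 kcal/mol around the barrier at B3LYP/def2-SVP with the class's median added, as in eight of ten or more of these steps.

This step's own sum, 10.4 kcal/mol, misses its barrier at B3LYP-D3(BJ)/def2-SVP by 0.4 kcal/mol: within the allowance; taken as it is, the barrier at B3LYP/def2-SVP misses that at B3LYP-D3(BJ)/def2-SVP by 0.9 kcal/mol; this step is one of the 188 steps counted.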